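`FC(F)(F)[S@:3]([CH2:2][CH:9]=[CH2:1])=[O:6]`

Start at the sulfur, S3, and read what sits on it: a trifluoromethyl group, the doubly bonded oxygen O6 and the methylene carbon C2. What hangs on C2? An allyl chain continues from it: C2 is joined to the methine carbon C9, and C9 is doubly bonded to the terminal methylene carbon C1. Now the reaction as drawn: `FC(F)(F)[S@:3]([CH2:2][CH:9]=[CH2:1])=[O:6]>>FC(F)(F)[S:3][O:6][CH2:1][CH:9]=[CH2:2]`. As drawn, from left to right, this step is a [2,3]-sigmatropic rearrangement of an allylic sulfoxide or selenoxide (the Mislow-Evans type).

So what has to change? Look at O6 on the left, where S3 is its one bonding partner. On the right O6 also holds C1, so the new bond C1-O6 forms. Which bond is lost? C2 is bonded to S3 on the left and has no such bond on the right: C2-S3 breaks. Now follow the double bond along the chain. C9-C2 rises to a double bond, and C1-C9 drops to a single bond. S3-O6 drops to a single bond as well.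

What else sits at the reacting atoms? C1 and C2 each bear two hydrogens, C9 bears one, and the chain carries no further substituent. The trifluoromethyl group stays on S3 across the step. S3 is drawn with a defined configuration in the reactant, and the product carries no such mark. How many atoms take part? At the saddle point the reacting atoms form a ring of five atoms: S3, O6, C1, C9 and C2.

And the product? It is a sulfenate ester: O6 now links S3 to C1, and C2 is the methylene end of the new double bond.

Geometries from B3LYP-D3(BJ)/def2-SVP; on them electronic energies in the gas phase, barriers from the reactant at its lowest located minimum. +5.7 kcal/mol: by so much this step's barrier moves from B3LYP-D3(BJ)/def2-SVP, 10.9 kcal/mol, to B3LYP-D3(BJ)/def2-TZVP, 16.6 kcal/mol. Among the 99 steps of its class computed alike the median move is +5.9 kcal/mol; between +2.4 kcal/mol and +7.2 kcal/mol lie eight of ten: this step lies inside that span. What to allow for on a next step of this class computed alike: 3.5 kcal/mol around the barrier at B3LYP-D3(BJ)/def2-SVP with the class's median added, as in eight of ten or more of these steps. For this step too the sum came within the allowance: 16.8 kcal/mol, 0.2 kcal/mol from its barrier at B3LYP-D3(BJ)/def2-TZVP; with nothing added the two barriers lie 5.7 kcal/mol apart; this step is one of the 99 steps counted.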